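`C[C@@H:6]1[CH:3]=[C:4](c2ncco2)[CH2:8][C:1](=O)[O:7]1`

A methyl group sits on C6, and an oxazole ring, attached through the carbon between its nitrogen and its oxygen, sits on C4; C8 is a methylene group standing between C4 and the carbonyl carbon C1. The reaction as drawn is `C[C@@H:6]1[CH:3]=[C:4](c2ncco2)[CH2:8][C:1](=O)[O:7]1>>C/[CH:6]=[CH:3]\[C:4](c1ncco1)=[CH2:8].O=[C:1]=[O:7]`. The step drawn here, read from left to right, is a retro-hetero-Diels-Alder loss of carbon dioxide from a 3,6-dihydro-2-pyranone to a diene. The left side holds one molecule, a six-membered ring of five carbons and one oxygen, O7, with a carbon-carbon double bond between C3 and C4 and an ester linkage through C1 and O7. The right side holds two molecules: an open-chain diene and carbon dioxide, which contains C1, O7 and the former carbonyl oxygen. Two bonds break, C8-C1 and C6-O7. The product side has no bond between a new pair of atoms; the new bonds of the drawing are double bonds on existing links. C8-C4 rises to a double bond, C3-C6 rises to a double bond, O7-C1 rises to a double bond, and C4-C3 drops to a single bond. C6 is a stereocentre on the left; on the right, C3-C6 is drawn cis, with the methyl group and C4 on one side. C8 ends as the terminal methylene group of the diene. Each reaction energy is the difference between the separate, relaxed molecules of the two sides: what the product side has, less what the reactant side has; the level is B3LYP-D3(BJ)/def2-SVP in the gas phase, for geometries and harmonic frequencies too; the class is one in which one molecule becomes two. This step's reaction energy is 7.8 kcal/mol in electronic energy and 4.3 kcal/mol with zero-point energy: a correction of -3.5 kcal/mol. Every vibration keeps some energy even at absolute zero, its zero-point energy; where one molecule splits, some of its vibrations turn into translation and rotation of the two parts, which takes from the product side's zero-point energy. Across all classes, over 8,144 computed steps in which one molecule becomes two (none larger than 24 non-hydrogen atoms), the corrections centre on a median of -3.8 kcal/mol, with four in five between -5.0 kcal/mol and -2.4 kcal/mol; so a step of no known class is estimated by its electronic reaction energy less 3.8 kcal/mol, with 1.4 kcal/mol as the margin. Within the class, over 492 counted steps, the correction has its median at -3.6 kcal/mol; -3.9 kcal/mol to -3.3 kcal/mol holds four of five; the step told here stands inside that range. With the class known, take 3.6 kcal/mol off a further step's electronic reaction energy to get the one with zero-point energy, with a margin of 0.3 kcal/mol, as far as that range reaches from the median; it is the correction's spread that the margin measures: how accurate the reaction energy is at this level is another matter. For this step the coarser estimate is 4.0 kcal/mol, the computed value 4.3 kcal/mol: 0.3 kcal/mol away, inside the coarser rule's margin of 1.4 kcal/mol. The class's rule on this step: 7.8 kcal/mol less 3.6 kcal/mol gives 4.2 kcal/mol, 0.1 kcal/mol from the computed 4.3 kcal/mol, inside the class's margin of 0.3 kcal/mol; of the two the class's rule lands nearer.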